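Student: How high is the barrier for `CC[N+:8](=[CH2:6])[O-:7].c1coc(C[C:3]#[CH:1])n1>>CC[N:8]1[CH2:6][CH:1]=[C:3](Cc2ncco2)[O:7]1`, and what does its transition state look like?

Tutor: The forecaster reasoned at first sight that C6 and C1 should pair up, since both ends were unsubstituted. Before we follow that thought any further, let us name what we are looking at. As drawn, from left to right, this step is a 1,3-dipolar cycloaddition of a nitrone to an alkyne. Partner A is `[CH2:6]=[N+:8]([O-:7])CC`, which bears C6, O7 and N8, and partner B is `[CH:1]#[C:3]Cc1ncco1`, which bears C1 and C3.

Take a moment with the drawing, and read the labels slowly. N8 sits between C6 and O7 and carries the ethyl group, with a formal positive charge on N8 and a formal negative charge on O7. C1 is the terminal alkyne carbon, and C3 is the internal one, which bears the methylene group leading to the oxazole ring. Two bonds form, C6-C1 and O7-C3, and C6-N8 drops to a single bond while C1-C3 drops from a triple to a double bond. The new ring of the product has five atoms: N8, C6, C1, C3 and O7.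

Now back to the forecaster, who still had only these structures. It reasoned that the carbon-carbon interaction should carry the main orbital overlap. The forecaster pictured C6-C1 as the shorter distance at the transition state, and it pictured O7-C3 as the longer one. For the height of the climb, the forecaster assumed a stiff alkyne and, mistakenly, a nitrogen lone pair with little delocalization (in the nitrone as drawn, N8 has no lone pair and is part of a delocalized pi system). It argued that joining two molecules should then add an entropic penalty to the electronic part. The forecaster reasoned that two new sigma bonds should more than repay the two pi bonds that are spent. It concluded that the transition state should come early on the path, with the reacting bonds still long.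

Keep those expectations in mind, and we will go through the calculation one item at a time. Unless something else is named, an energy here is a free energy (low modes after Grimme, 1 M) at B3LYP-D3(BJ)/def2-TZVP on geometries from B3LYP-D3(BJ)/def2-SVP in the gas phase and a barrier is counted from the separated molecules. The climb to the transition state comes out as a barrier of 24.4 kcal/mol at B3LYP-D3(BJ)/def2-TZVP//B3LYP-D3(BJ)/def2-SVP in the gas phase, in free energy (low modes after Grimme, 1 M), above the separated molecules. The blind forecast of 23.0 kcal/mol for the barrier in free energy (low modes after Grimme, 1 M) above the separated molecules at B3LYP-D3(BJ)/def2-TZVP//B3LYP-D3(BJ)/def2-SVP in the gas phase lies 1.4 kcal/mol under the calculated value and counts as a hit. Beyond that point the path leads to the product, with a reaction energy of -28.0 kcal/mol at B3LYP-D3(BJ)/def2-TZVP//B3LYP-D3(BJ)/def2-SVP in the gas phase, in free energy (low modes after Grimme, 1 M), between the separate, relaxed molecules of the two sides.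

What about the saddle point itself? It has a single imaginary frequency of 427i cm-1, and along the path the bonds change in one stage. The optimised structure has C6-C1 measuring 2.17 Å at the transition state. The forecast of 2.15 Å for C6-C1 is 0.02 Å shorter than the calculated value and counts as a hit. On the oxygen side the same structure shows O7-C3 measuring 2.14 Å. The forecast of 2.35 Å for O7-C3 is 0.21 Å longer than the calculated value. For comparison, the finished ring has C6-C1 measuring 1.51 Å at the product end of the path and O7-C3 measuring 1.36 Å.

Now we can ask how far the bonds have come. The charges are IAO charges and the bond orders are of Wiberg's kind, in the IAO basis, at B3LYP-D3(BJ)/def2-SVP. The new bonds stand at a bond order of 0.36 for C6-C1 at the transition state and a bond order of 0.29 for O7-C3. The same point has a bond order of 1.40 for C6-N8, a bond order of 2.50 for C1-C3 and a bond order of 1.23 for N8-O7. C6-C1 has made 35% of its change in bond order, and O7-C3 has made 28% of its change in bond order. On average the two forming bonds stand at 31% of their change in bond order. The blind forecast that the transition state would be early holds: the transition state is early.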